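`C[C:3]#[N+:4][N-:9][C:1](c1ccncc1)=[O:5]`

The open chain of the reactant carries a methyl group on C3 and a pyridine ring on C1. C3 is triple-bonded to N4, which bears a formal positive charge. Its neighbour N9 bears a formal negative charge and is bonded to the carbonyl carbon C1, whose oxygen is O5. The step is drawn as `C[C:3]#[N+:4][N-:9][C:1](c1ccncc1)=[O:5]>>C[c:3]1[n:4][n:9][c:1](-c2ccncc2)[o:5]1`. The step drawn here, read from left to right, is a ring closure of an N-acyl nitrile imine to a 1,3,4-oxadiazole. C3-O5 is the new bond. C1-O5 drops to a single bond, and N9-C1 rises to a double bond. C3-N4, triple on the left, is a ring bond on the right. The new ring of the product has five members: two carbons, two nitrogens and one oxygen, and the right side carries no formal charge.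

How high is the barrier to this closure? How far does its value move from one kind of energy to the next, and from which point is it counted? Barriers are counted from the reactant at its lowest located minimum; unless something else is named they are given in electronic energy, in the gas phase, at ωB97M-V/def2-TZVP//B3LYP-D3(BJ)/def2-SVP. In these terms the closure has a barrier in electronic energy above the reactant at its lowest located minimum at ωB97M-V/def2-TZVP//B3LYP-D3(BJ)/def2-SVP in the gas phase that comes to 5.1 kcal/mol. Zero-point energy is the first term to enter, and with it the step has a barrier in electronic energy with zero-point energy above the reactant at its lowest located minimum at ωB97M-V/def2-TZVP//B3LYP-D3(BJ)/def2-SVP in the gas phase that comes to 4.6 kcal/mol. Enthalpy comes next, and here the calculation places the step behind a barrier in enthalpy above the reactant at its lowest located minimum at ωB97M-V/def2-TZVP//B3LYP-D3(BJ)/def2-SVP in the gas phase that comes to 4.0 kcal/mol. Free energy is the next kind, and in its harmonic form the step shows a barrier in free energy (harmonic, 1 atm) above the reactant at its lowest located minimum at ωB97M-V/def2-TZVP//B3LYP-D3(BJ)/def2-SVP in the gas phase that comes to 5.5 kcal/mol. The treatment of low modes is a further choice within that kind, and the closure then has a barrier in free energy (low modes after Grimme, 1 atm) above the reactant at its lowest located minimum at ωB97M-V/def2-TZVP//B3LYP-D3(BJ)/def2-SVP in the gas phase that comes to 5.2 kcal/mol. The standard state of a free energy for dissolved species is the fixed concentration at which each species is taken to be present. With that reference the harmonic treatment gives a barrier in free energy (harmonic, 1 M) above the reactant at its lowest located minimum at ωB97M-V/def2-TZVP//B3LYP-D3(BJ)/def2-SVP in the gas phase that comes to 5.5 kcal/mol. The low modes after Grimme give a barrier in free energy (low modes after Grimme, 1 M) above the reactant at its lowest located minimum at ωB97M-V/def2-TZVP//B3LYP-D3(BJ)/def2-SVP in the gas phase that comes to 5.2 kcal/mol.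

Which zero stands under all of these? One molecule reacts here, so the count involves a single reactant and no pair of partners. The path also has a minimum at its reactant end, which serves as a starting point of its own. Counted from that point, the closure has a barrier in electronic energy above the minimum at the reactant end of the path at ωB97M-V/def2-TZVP//B3LYP-D3(BJ)/def2-SVP in the gas phase that comes to 5.2 kcal/mol.

Where does the step lead? The closure has a reaction energy in electronic energy between the minima at the two ends of the path at ωB97M-V/def2-TZVP//B3LYP-D3(BJ)/def2-SVP in the gas phase that comes to -39.5 kcal/mol. The step shows a reaction energy in electronic energy between the minima at the two ends of the path at B3LYP-D3(BJ)/def2-SVP in the gas phase that comes to -31.4 kcal/mol.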